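A: Start with the drawing, `C=[C:1](/[CH:4]=[CH:3]\C)[NH:8]C`. C1 carries an exocyclic methylene group, the nitrogen N8 and the ring-to-be carbon C4. N8 bears one methyl group and one hydrogen. C3 sits at the other end of the C4-C3 double bond and carries a methyl group of its own.

B: And the product?

A: `C=[C:1]1[CH-:4][C@@H:3](C)[N@@H+:8]1C`. N8-C3 forms, and that closes a ring of four atoms: C1, C4, C3 and N8. Nothing breaks. As drawn, N8 ends with a positive formal charge, and C4 carries the negative one. C4-C3 drops to a single bond.

B: What would one expect from that, without numbers?

A: The forecaster reasoned that the electrons of the double bond would have to be pushed onto C4 while the new bond is made. It reasoned that the small ring, the lost conjugation and the separated charges with nothing around to support them should put the product high above the reactant. From such a climb the forecaster inferred that the transition state should look like the product, and that it would therefore come late.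

B: And the course of the motion?

A: The forecaster pictured a single continuous motion in which the nitrogen would swing toward C3. It expected no plateau and no second event, so it guessed one stage. For the same reasons it expected a very large barrier.

B: Then conventions, before we walk the path.

A: For the energies, unless something else is named, an energy here is an electronic energy at B3LYP-D3(BJ)/def2-SVP in the gas phase, and a barrier is counted from the minimum at the reactant end of the path. For the bonding, by bond order is meant the Wiberg bond order in the IAO basis, by charge the IAO charge.

B: Where do nitrogen and carbon stand at the start of the stretch?

A: The calculation gives a picture with the two atoms still apart: at 3% of the stretch of the path in which the bonds change the electronic energy at B3LYP-D3(BJ)/def2-SVP in the gas phase is 34.6 kcal/mol above the minimum at the reactant end of the path, with N8-C3 at 2.35 Å (bond order 0.06).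

B: Next I would look for the top of the profile, and for the same contact just beyond it.

A: On the position of the top, the transition state lies at 69% of the stretch of the path in which the bonds change. Just past it, at 76% of the stretch of the path in which the bonds change the electronic energy at B3LYP-D3(BJ)/def2-SVP in the gas phase is 64.6 kcal/mol above the minimum at the reactant end of the path, with N8-C3 at 1.81 Å (bond order 0.65).

B: How far along does the new bond mark the middle of its change?

A: According to the calculation, N8-C3 reaches half of its change at 59% of the stretch of the path in which the bonds change.

B: What does that say about the forecaster's placing?

A: On the position: the blind forecast that the transition state would be late holds: judged by how far the bond changes have come, the transition state is late.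

B: And the number of stages?

A: On the course of the path: the forecast that the path would run in one stage holds: along the path the bonds change in one stage.

B: How high is the top?

A: The calculation gives a barrier of 65.0 kcal/mol in electronic energy above the minimum at the reactant end of the path at B3LYP-D3(BJ)/def2-SVP in the gas phase. On the same geometries the second method gives a barrier of 64.4 kcal/mol in electronic energy above the minimum at the reactant end of the path at ωB97M-V/def2-TZVP//B3LYP-D3(BJ)/def2-SVP in the gas phase.

B: And the guessed height?

A: On the height: the blind forecast of 55.0 kcal/mol for the barrier in electronic energy above the minimum at the reactant end of the path at B3LYP-D3(BJ)/def2-SVP in the gas phase came out 10.0 kcal/mol too low.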